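The reaction to explain is `O=C1CC[N+:2](=[CH2:3])[N-:4]1.Clc1ccc(C[C:6]#[CH:8])cc1>>O=C1CC[N:2]2[CH2:3][C:6](Cc3ccc(Cl)cc3)=[CH:8][N:4]12`: which bonds change, how high is the barrier, and where on the path does the transition state lie?

Two bonds have to be made: C3-C6 and N4-C8. No bond is drawn as breaking outright. In the drawing, C3-N2 drops to a single bond, and C6-C8 is triple on the left of the arrow and double on the right.

The left-hand molecule is a five-membered ring with two adjacent nitrogen atoms, two methylene groups and a carbonyl group. Outside that ring stands the methylene carbon C3, double-bonded to N2, which carries the formal positive charge. N4, the ring neighbour of N2, carries the formal negative charge and is bonded to the carbonyl carbon. The right-hand molecule is a terminal alkyne: C8 carries the hydrogen, and C6 carries a methylene group joined to a para-chlorophenyl ring.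

On the right of the arrow, C3 is bonded to N2 and C6, C8 is bonded to C6 and N4, and a new ring runs through N2, C3, C6, C8 and N4. That ring shares N2 and N4 with the old ring, and the drawing has lost both formal charges. C6 still carries the chlorobenzyl group, now next to C3, and C8 still carries its hydrogen, now next to N4.

The step drawn here, read from left to right, is a 1,3-dipolar cycloaddition of an azomethine imine to an alkyne.

The path can now be read from the reactant end towards the product end. The setting, unless another is named: electronic energy, B3LYP-D3(BJ)/def2-SVP, the gas phase, with a barrier measured from the complex of the two partners. The bond orders are of Wiberg's kind, in the IAO basis.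

The atoms to watch are C3 and C6, N4 and C8, and once 25% of the stretch of the path in which the bonds change lies behind, the electronic energy at B3LYP-D3(BJ)/def2-SVP in the gas phase has come to 13.6 kcal/mol above the complex of the two partners; C3-C6 measures 2.36 Å (bond order 0.19), N4-C8 measures 2.33 Å (0.17).

How high is the barrier of this step? The climb comes out as a barrier of 15.2 kcal/mol in electronic energy above the complex of the two partners at B3LYP-D3(BJ)/def2-SVP in the gas phase, beside a barrier of 18.3 kcal/mol in electronic energy above the complex of the two partners at ωB97M-V/def2-TZVP//B3LYP-D3(BJ)/def2-SVP in the gas phase.

Where does the transition state lie? The transition state lies at 37% of the stretch of the path in which the bonds change. Judged by how far the bond changes have come at the transition state, 30% on average (under 40% early, over 60% late), the transition state is early; the per cent of the stretch says where it lies on the way, which is another measure. Along the path the bonds change in one stage.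

What lengths and bond orders do C3-C6 and N4-C8 then reach? Once 96% of the stretch of the path in which the bonds change lies behind, the electronic energy at B3LYP-D3(BJ)/def2-SVP in the gas phase has come to 34.5 kcal/mol below the complex of the two partners; C3-C6 measures 1.54 Å (bond order 0.97), N4-C8 measures 1.54 Å (0.97).

The point at 96% of that stretch is not the path's end: its energy stands 17.1 kcal/mol above the minimum at the product end of the path. The calculation gives a reaction energy of -51.6 kcal/mol in electronic energy between the minima at the two ends of the path at B3LYP-D3(BJ)/def2-SVP in the gas phase.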